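Let us draw the two open chains side by side, `C/[N:2]=[C:3](C)/[CH:4]=[CH:9]\N` and `C/[N:2]=[C:3](C)/[C:4](O)=[CH:9]\N`. The imine nitrogen N2 carries a methyl group, and C3, its double-bond partner, carries another methyl group. C3 is joined to C4, C4 is double-bonded to C9, and C9 carries the amino group. The ends of this chain are N2 and C9, and in the products, `C[C:3]1=[CH:4][C@H:9](N)[N:2]1C` and `C[C:3]1=[C:4](O)[CH:9](N)[N:2]1C`, these two atoms are bonded in a four-membered ring. Reading the drawings, C9-N2 forms, C4-C9 drops to a single bond, C3-C4 rises to a double bond, and C3-N2 drops to a single bond.

We change one group, the one on C4: hydrogen in one member, hydroxy in the other. C4 makes no new bond in this closure. It stands between C3 and C9, right next to one end of the new bond, and both of its bonds in the chain change order.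

What should that group do? The forecaster reasoned that the oxygen lone pair would feed into the conjugated chain. It reasoned that a donor on this internal carbon would soften the transition state by stabilizing partial positive character on the carbon framework. It thought that the same group would carry its stabilization into the ring alkene of the product. The forecaster expected the hydroxy member to have the lower barrier, and it guessed a size for the gap.

What follows is electronic energy at ωB97M-V/def2-TZVP on geometries from B3LYP-D3(BJ)/def2-SVP in the gas phase wherever nothing else is named, with each barrier counted from the minimum at the reactant end of the path. The blind forecast that the hydroxy member would have the lower barrier holds: the barrier in electronic energy above the minimum at the reactant end of the path at ωB97M-V/def2-TZVP//B3LYP-D3(BJ)/def2-SVP in the gas phase for the hydrogen member, 51.4 kcal/mol, is higher than that for the hydroxy member, 47.9 kcal/mol. As for the size of that gap, the blind forecast of 2.0 kcal/mol for the gap by which the hydroxy member would lie below the other, both barriers taken in electronic energy above the minimum at the reactant end of the path at ωB97M-V/def2-TZVP//B3LYP-D3(BJ)/def2-SVP in the gas phase, came out 1.5 kcal/mol too small, which counts as a hit. Read from the hydrogen member to the hydroxy member, the barrier in electronic energy above the minimum at the reactant end of the path at ωB97M-V/def2-TZVP//B3LYP-D3(BJ)/def2-SVP in the gas phase of the hydroxy member lies 3.5 kcal/mol below that of the hydrogen member. The hydrogen member also has a barrier of 52.0 kcal/mol in electronic energy above the minimum at the reactant end of the path at B3LYP-D3(BJ)/def2-SVP in the gas phase for the hydrogen member. The hydroxy member, for its part, has a barrier of 48.6 kcal/mol in electronic energy above the minimum at the reactant end of the path at B3LYP-D3(BJ)/def2-SVP in the gas phase for the hydroxy member.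

With the barriers on the board, we turn to the structure at the top of each climb. Charges are IAO charges and bond orders are Wiberg bond orders in the IAO basis, at B3LYP-D3(BJ)/def2-SVP. The transition state is early in both members.

We begin at the closing bond, C9-N2, and at the charge on N2. The two members are about the same in the share of its change in bond order that C9-N2 has made and the charge on N2, all at the transition state.

Now the far end of the path: where does each closure finish, with the ring drawn shut? The reaction energy in electronic energy between the minima at the two ends of the path at ωB97M-V/def2-TZVP//B3LYP-D3(BJ)/def2-SVP in the gas phase for the hydroxy member, 17.2 kcal/mol, is lower than that for the hydrogen member, 24.1 kcal/mol.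

Back at the transition state, the atom we still have to look at is C9, the carbon next to the group we changed. The charge on C9 at the transition state of the hydroxy member, 0.07 e, is more negative than that at the transition state of the hydrogen member, 0.14 e.

Does the charge on C9 go along with the barrier here?

In this pair the lower barrier in electronic energy above the minimum at the reactant end of the path at ωB97M-V/def2-TZVP//B3LYP-D3(BJ)/def2-SVP in the gas phase goes with the less positive charge on C9 at the transition state.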